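`C[C:3]1=[CH:2][CH:5]=[CH:7]C1.O=C[C:1](Cl)=[CH2:6]`

Two new bonds have to be made: C3-C6 forms and C7-C1 forms. Within the diene `C[C:3]1=[CH:2][CH:5]=[CH:7]C1`, C3-C2 drops to a single bond and C5-C7 drops to a single bond, while C2-C5 rises to a double bond. In the partner `[CH2:6]=[C:1](Cl)C=O`, C6-C1 drops to a single bond. C3 carries the methyl group; C1 carries the chlorine and the formyl group. With labels the whole change is `C[C:3]1=[CH:2][CH:5]=[CH:7]C1.O=C[C:1](Cl)=[CH2:6]>>C[C@@:3]12C[C@@H:7]([CH:5]=[CH:2]1)[C@:1](Cl)(C=O)[CH2:6]2`.

What shape does the saddle point have? The reacting atoms form a ring of six atoms, the approach is exo, and the chloro-substituted alkene is s-cis.

How high is the climb to that one saddle point, and what has to be named along with the number? A convention comes before any value: barriers are counted from the separated molecules; unless something else is named they are given in electronic energy, in the gas phase, at ωB97M-V/def2-TZVP//B3LYP-D3(BJ)/def2-SVP.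

What does the climb come to under that convention? For this cycloaddition the calculation finds a barrier of 10.3 kcal/mol in electronic energy above the separated molecules at ωB97M-V/def2-TZVP//B3LYP-D3(BJ)/def2-SVP in the gas phase.

From where else can the count start? The two molecules form a complex on the way to the saddle point, and that complex is a starting point of its own. Taken from there, the same saddle point has a barrier of 16.0 kcal/mol in electronic energy above the complex of the two partners at ωB97M-V/def2-TZVP//B3LYP-D3(BJ)/def2-SVP in the gas phase.

How far apart do the two zeros lie at the level of the geometries? There, counted from the complex of the two partners the barrier in electronic energy at B3LYP-D3(BJ)/def2-SVP in the gas phase is 8.3 kcal/mol higher than counted from the separated molecules. The depth of the complex is no sharp number here: in a double-zeta basis close partners borrow each other's basis functions, and that lowers both the complex and the transition state by a few kcal/mol against the separated molecules.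

What do other levels make of the same geometries? Set side by side, the barrier in electronic energy above the separated molecules in the gas phase, always with the saddle point and the minima on both sides as optimised at B3LYP-D3(BJ)/def2-SVP, comes to 3.8 kcal/mol at B3LYP-D3(BJ)/def2-SVP, 3.6 kcal/mol at B3LYP-D3(BJ)/6-31G(d), 6.6 kcal/mol at M06-2X/6-31G(d) and 10.3 kcal/mol at ωB97M-V/def2-TZVP.

How does each of the two remaining levels stand against the geometry's own? With the other basis, going from B3LYP-D3(BJ)/def2-SVP to B3LYP-D3(BJ)/6-31G(d)//B3LYP-D3(BJ)/def2-SVP, in electronic energy in the gas phase, moves the barrier, counted from the separated molecules, by 0.2 kcal/mol, which counts as about the same. With the other functional, going from B3LYP-D3(BJ)/def2-SVP to M06-2X/6-31G(d)//B3LYP-D3(BJ)/def2-SVP, in electronic energy in the gas phase, raises the barrier, counted from the separated molecules, by 2.8 kcal/mol.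

What does a surrounding medium do to the number? For toluene, going from the gas phase to a conductor-like polarizable continuum model of toluene at B3LYP-D3(BJ)/def2-SVP, in electronic energy, moves the barrier, counted from the separated molecules, by 0.3 kcal/mol, which counts as about the same. In the second description of the same solvent, going from the gas phase to the SMD (solvation model based on density) continuum model of toluene at B3LYP-D3(BJ)/def2-SVP, in electronic energy, moves the barrier, counted from the separated molecules, by 0.6 kcal/mol, which counts as about the same.

And for acetonitrile? In the continuum description, going from the gas phase to a conductor-like polarizable continuum model of acetonitrile at B3LYP-D3(BJ)/def2-SVP, in electronic energy, moves the barrier, counted from the separated molecules, by 0.6 kcal/mol, which counts as about the same. With the density-based model, going from the gas phase to the SMD (solvation model based on density) continuum model of acetonitrile at B3LYP-D3(BJ)/def2-SVP, in electronic energy, moves the barrier, counted from the separated molecules, by 0.0 kcal/mol, which counts as about the same.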